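Question: which bonds change in `C/[C:4]([CH-:3][N+:5]#[C:8]c1cccc(C#N)c1)=[N:1]\C1CC1>>C[c:4]1[cH:3][n:5][c:8](-c2cccc(C#N)c2)[n:1]1C1CC1`, and how high is the barrier of this step?

The step drawn here, read from left to right, is a ring closure of a C-imidoyl nitrile ylide to an imidazole.

The reactant is an open chain of five atoms, running C8, N5, C3, C4, N1. At one end, C8 carries a phenyl ring with a cyano group in the meta position, and its one other neighbour is N5. At the other end, N1 carries a cyclopropyl group, and its one other neighbour is C4. Within the chain, C4 carries a methyl group and C3 carries one hydrogen. The formal charges stand on adjacent atoms: plus on N5 and minus on C3. The molecule as a whole is neutral. C8-N5 is drawn as a triple bond, C4-N1 as a double bond and C3-C4 as a single bond. Of the two carbon-nitrogen triple bonds in the drawing, C8-N5 is the one in the chain; the other belongs to the cyano group.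

The one bond that forms is C8-N1, between the two ends of the chain, and no bond breaks. With the product written in localised bonds, C4-N1 drops to a single bond, C3-C4 rises to a double bond and C8-N5 is a double bond. The new bond closes a five-membered ring of three carbons and two nitrogens. N1 now bears three carbons, C8 among them, and C8 now bears N1, N5 and the phenyl ring. The product carries no formal charges.

Harmonic frequencies, geometries and energies all come from B3LYP-D3(BJ)/def2-SVP; an ideal gas, 1 atm, 298.15 K; both barriers are heights above the reactant at its lowest located minimum; throughout this class one molecule passes through the saddle point. The Gibbs free energy of activation is the electronic barrier plus the changes in zero-point energy and thermal enthalpy, plus the entropy term, which is minus the temperature times the change in entropy. This step's barrier is 2.3 kcal/mol in electronic energy and 2.7 kcal/mol in free energy: a correction of +0.4 kcal/mol. The entropy term alone comes to +1.1 kcal/mol: a single molecule keeps its translation and nearly all its rotation on the way to the saddle point. With 77 of the class's steps counted the median correction is +0.6 kcal/mol; four in five range from +0.1 kcal/mol to +1.2 kcal/mol; the step told here lies inside that range. The class's lesson for a further step: electronic barrier plus 0.6 kcal/mol for the barrier in free energy; a margin of 0.6 kcal/mol covered at least four in five counted steps. On this step the rule predicts 2.9 kcal/mol, the calculation finds 2.7 kcal/mol, 0.2 kcal/mol away, inside the margin.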